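`Cl[C:5]([CH:6]=[CH2:9])=[CH2:4].O=C[CH:8]=[CH2:7]`

Two bonds have to be made, C9-C8 and C4-C7, and all ten members of this series make the same pair. The chloro member serves as the model: `Cl[C:5]([CH:6]=[CH2:9])=[CH2:4].O=C[CH:8]=[CH2:7]>>O=C[C@H:8]1[CH2:9][CH:6]=[C:5](Cl)[CH2:4][CH2:7]1`. None of the drawn single bonds breaks. C5-C4 drops to a single bond, C9-C6 drops to a single bond and C8-C7 drops to a single bond, while C6-C5 rises to a double bond. The diene `Cl[C:5]([CH:6]=[CH2:9])=[CH2:4]` brings C4, C5, C6 and C9, and the aldehyde `O=C[CH:8]=[CH2:7]` brings C7 and C8. At the transition state these six reacting atoms form a ring in every member. The product `O=C[C@H:8]1[CH2:9][CH:6]=[C:5](Cl)[CH2:4][CH2:7]1` holds a six-membered carbon ring with one double bond. The formyl group stands on C8, and the varied group stands on C5, with C4 and C7 on one side between those two carbons and C6 and C9 on the other.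

The aldehyde stays the same through the series. What varies is the group on C5 alone, and C5 is an inner carbon of the diene, bonded to both C4 and C6. That group therefore sits directly on one of the six reacting atoms, yet C5 takes part in neither new bond. C4, its neighbour, bonds to C7, the methylene end of the aldehyde. C9, the far end of the diene, bonds to C8, the carbon with the formyl group.

The atom bound to C5 sorts the members into four groups. Carbon is attached in the methyl, ethyl, cyclopropyl and trifluoromethyl members: `C=CC(=C)C`, `C=CC(=C)CC`, `C=CC(=C)C1CC1` and `C=CC(=C)C(F)(F)F`. Oxygen is attached in the methoxy and acetoxy members, `C=CC(=C)OC` and `C=CC(=C)OC(C)=O`. Sulfur is attached in the methylsulfonyl member, `C=CC(=C)S(C)(=O)=O`. A halogen atom is attached in the fluoro, chloro and bromo members, and `C=CC(=C)F` and `C=CC(=C)Br` join the chloro diene drawn above.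

How high is the barrier in each of these groups, and which other quantity moves with it from member to member? What follows is electronic energy at ωB97M-V/def2-TZVP on geometries from B3LYP-D3(BJ)/def2-SVP in the gas phase wherever nothing else is named, with each barrier counted from the separated molecules.

A first pair sets a halogen beside the sulfur group: the barrier in electronic energy above the separated molecules at ωB97M-V/def2-TZVP//B3LYP-D3(BJ)/def2-SVP in the gas phase for the chloro member, 17.0 kcal/mol, is higher than that for the methylsulfonyl member, 13.2 kcal/mol. The next pair puts fluorine on C5 opposite an ethyl group: the barrier in electronic energy above the separated molecules at ωB97M-V/def2-TZVP//B3LYP-D3(BJ)/def2-SVP in the gas phase for the ethyl member, 15.7 kcal/mol, is lower than that for the fluoro member, 17.8 kcal/mol. Bromine on C5 comes with a 16.9 kcal/mol barrier in electronic energy above the separated molecules at ωB97M-V/def2-TZVP//B3LYP-D3(BJ)/def2-SVP in the gas phase for the bromo member. The plain methyl group on C5 comes with a 16.1 kcal/mol barrier in electronic energy above the separated molecules at ωB97M-V/def2-TZVP//B3LYP-D3(BJ)/def2-SVP in the gas phase for the methyl member. An oxygen-bound group meets a carbon-bound one in the following pair: the barrier in electronic energy above the separated molecules at ωB97M-V/def2-TZVP//B3LYP-D3(BJ)/def2-SVP in the gas phase for the trifluoromethyl member, 15.6 kcal/mol, and that for the acetoxy member, 15.1 kcal/mol, are about the same. The two attaching atoms meet once again here: the barrier in electronic energy above the separated molecules at ωB97M-V/def2-TZVP//B3LYP-D3(BJ)/def2-SVP in the gas phase for the methoxy member, 14.8 kcal/mol, and that for the cyclopropyl member, 14.7 kcal/mol, are about the same. Over all ten, the calculation spans a range of 4.6 kcal/mol between the lowest and the highest value of the barrier in electronic energy above the separated molecules at ωB97M-V/def2-TZVP//B3LYP-D3(BJ)/def2-SVP in the gas phase in the series.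

Next come the two new bonds at the saddle point. For these, the bond orders are of Wiberg's kind, in the IAO basis, at B3LYP-D3(BJ)/def2-SVP. How far have C9-C8 and C4-C7 come at the transition state? The transition state is early in all ten members. At the transition state of the methylsulfonyl member, C9-C8 is less advanced than C4-C7, with 2.55 Å for C9-C8 and 2.10 Å for C4-C7 at the transition state of the methylsulfonyl member. Among the groups attached through oxygen, C4-C7 at the transition state of the methoxy member, 2.09 Å, is shorter than C9-C8, 2.85 Å, and C4-C7 has covered 42% of the way to its product bond order at the transition state of the methoxy member. The second of them gives this: C4-C7 at the transition state of the acetoxy member, 2.00 Å, is shorter than C9-C8, 2.70 Å, and C4-C7 has covered 50% of the way to its product bond order at the transition state of the acetoxy member. Among the groups attached through carbon, C9-C8 at the transition state of the methyl member, 2.62 Å, is longer than C4-C7, 2.05 Å. All ten members can be laid out for the bond at the carbon with the formyl group: in rising order of the share of its change in bond order that C9-C8 has made at the transition state: the methoxy member, 12%; the acetoxy member, 18%, and the cyclopropyl member, 18%, and the methyl member, 19%, and the ethyl member, 20%, and the fluoro member, 20%, and the bromo member, 21%, and the chloro member, 21%, and the methylsulfonyl member, 21%, and the trifluoromethyl member, 21%, about the same.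

Does the C9-C8 distance at the transition state go along with the barrier?

Among the ten members, in nine of the sixteen pairs that differ in both, the lower barrier in electronic energy above the separated molecules at ωB97M-V/def2-TZVP//B3LYP-D3(BJ)/def2-SVP in the gas phase goes with the longer C9-C8 distance at the transition state, in the other seven with the shorter: the two do not go one way together; in eleven further pairs the barrier differs though that distance does not.

Now the reaction energies. In each drawn product the varied group stands on the ring double bond, and the formyl group stands on a saturated ring carbon. Closing the ring with the methylsulfonyl group on C5 yields a reaction energy of -49.6 kcal/mol in electronic energy between the separate, relaxed molecules of the two sides at ωB97M-V/def2-TZVP//B3LYP-D3(BJ)/def2-SVP in the gas phase for the methylsulfonyl member. The trifluoromethyl group on that carbon brings a reaction energy of -48.5 kcal/mol in electronic energy between the separate, relaxed molecules of the two sides at ωB97M-V/def2-TZVP//B3LYP-D3(BJ)/def2-SVP in the gas phase for the trifluoromethyl member. Of the two groups attached through oxygen, the acetoxy group comes with a reaction energy of -48.0 kcal/mol in electronic energy between the separate, relaxed molecules of the two sides at ωB97M-V/def2-TZVP//B3LYP-D3(BJ)/def2-SVP in the gas phase for the acetoxy member, and the methoxy group appears in a sentence of its own: the ring closure gives a reaction energy of -45.6 kcal/mol in electronic energy between the separate, relaxed molecules of the two sides at ωB97M-V/def2-TZVP//B3LYP-D3(BJ)/def2-SVP in the gas phase for the methoxy member. Fluorine on C5 brings a reaction energy of -46.0 kcal/mol in electronic energy between the separate, relaxed molecules of the two sides at ωB97M-V/def2-TZVP//B3LYP-D3(BJ)/def2-SVP in the gas phase for the fluoro member. The methyl group on C5 brings a reaction energy of -45.3 kcal/mol in electronic energy between the separate, relaxed molecules of the two sides at ωB97M-V/def2-TZVP//B3LYP-D3(BJ)/def2-SVP in the gas phase for the methyl member.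

Does the reaction energy go along with the barrier here?

Among the ten members, in fifteen of the eighteen pairs that differ in both, the lower barrier in electronic energy above the separated molecules at ωB97M-V/def2-TZVP//B3LYP-D3(BJ)/def2-SVP in the gas phase goes with the lower reaction energy between the separate, relaxed molecules of the two sides, in the other three with the higher; in nine further pairs the barrier differs though the reaction energy does not.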